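At the reactant end of the path stand the two molecules on the left of `Br[C:8]#[N+:2][O-:6].C[C:5](C1CC1)=[CH2:7]>>C[C@:5]1(C2CC2)[C:8](Br)=[N:2][O:6][CH2:7]1`. As drawn, from left to right, this step is a 1,3-dipolar cycloaddition of a nitrile oxide to an alkene.

One molecule, `Br[C:8]#[N+:2][O-:6]`, is a chain of four heavy atoms: bromine on C8, C8 bonded to N2 by a triple bond, and N2 bonded to O6. As drawn, N2 carries a formal positive charge and O6 a formal negative charge. The other, `C[C:5](C1CC1)=[CH2:7]`, has its double bond between C5 and C7. C5 bears a methyl group and a cyclopropyl group; C7 is a methylene end with two hydrogens.

The right side of the drawing tells which bonds change. Two bonds form, C8-C5 and O6-C7. C5-C7 drops to a single bond. C8-N2 is a triple bond on the left and a double bond on the right. The product `C[C@@:5]1(C2CC2)[CH2:7][O:6][N:2]=[C:8]1Br` has C5, C8, N2, O6 and C7 in one ring, with O6 bonded to N2 and C7, and C5 bonded to C7 and C8. Bromine stays on C8, and the methyl and cyclopropyl groups stay on C5, which now carries four different groups.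

Three things are open: where the transition state lies, how high it stands, and how the two ends of the path compare. Here the level is B3LYP-D3(BJ)/def2-SVP in the gas phase, energies are told in electronic energy and a barrier is measured from the complex of the two partners, save where something else is named. The bond orders are of Wiberg's kind, in the IAO basis.

How far apart do C8 and C5 stand, and O6 and C7, on the rising part of the path? Once 26% of the stretch of the path in which the bonds change lies behind, the electronic energy at B3LYP-D3(BJ)/def2-SVP in the gas phase has come to 13.3 kcal/mol above the complex of the two partners; C8-C5 measures 2.34 Å (bond order 0.21), O6-C7 measures 2.39 Å (0.18).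

Where does the transition state lie? 30% of the stretch of the path in which the bonds change lies before the transition state.

How far have the forming bonds changed there? The two forming bonds have made 24% of their change in bond order at the transition state, on average: by that measure (under 40% early, over 60% late) it is early; where it lies on the way, in per cent of the stretch, is another measure.

How high does the transition state stand? The calculation gives a 13.5 kcal/mol barrier above the complex of the two partners, in electronic energy at B3LYP-D3(BJ)/def2-SVP in the gas phase. Beside it stands a 16.9 kcal/mol barrier above the complex of the two partners, in electronic energy at ωB97M-V/def2-TZVP//B3LYP-D3(BJ)/def2-SVP in the gas phase. The path has a single stage.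

How far have C8-C5 and O6-C7 come on the product side of the transition state? Once 96% of the stretch of the path in which the bonds change lies behind, the electronic energy at B3LYP-D3(BJ)/def2-SVP in the gas phase has come to 29.6 kcal/mol below the complex of the two partners; C8-C5 measures 1.62 Å (bond order 0.91), O6-C7 measures 1.65 Å (0.85). The point at 96% of that stretch is not the path's end: its energy stands 13.5 kcal/mol above the minimum at the product end of the path. The whole step has a reaction energy that comes to -43.1 kcal/mol between the minima at the two ends of the path, in electronic energy at B3LYP-D3(BJ)/def2-SVP in the gas phase. This step's reaction energy is better taken from ωB97M-V/def2-TZVP, which on the same geometries gives -52.3 kcal/mol.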